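Working from the drawing, atom by atom. In `O=[C:6]=[C:5](F)F`, C5 holds two fluorines and a double bond to C6, and C6 holds the oxygen, also by a double bond. In `Fc1ccccc1C[C:7]#[CH:9]`, the triple bond joins C7 and C9. C9 is the chain end and holds one hydrogen. C7 holds a methylene group. That methylene group links to a benzene ring, and the ring carbon next to the point of attachment carries a fluorine.

The step as drawn is `O=[C:6]=[C:5](F)F.Fc1ccccc1C[C:7]#[CH:9]>>O=[C:6]1[C:5](F)(F)[C:7](Cc2ccccc2F)=[CH:9]1`. The step drawn here, read from left to right, is a [2+2] cycloaddition of a ketene with an alkyne to a cyclobutenone.

Reading the two sides against each other, two bonds form, C5-C7 and C6-C9. C5-C6 drops to a single bond, and C9-C7 is drawn triple on one side and double on the other. The labels give the pairing: C5, with its two fluorines, joins C7, the alkyne carbon holding the methylene group, and C6, with its oxygen, joins C9, the alkyne carbon holding hydrogen. The ring of `O=C1C=C(Cc2ccccc2F)C1(F)F` has four atoms. The fluorinated benzene ring and its methylene link are drawn alike on both sides.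

That is what the drawing gives. For the numbers from here on, energies are given in electronic energy at B3LYP-D3(BJ)/def2-SVP in the gas phase and a barrier is counted from the complex of the two partners, unless something else is named. Also, the bond orders are of Wiberg's kind, in the IAO basis.

Where does the transition state lie? In the calculation, the transition state comes at 19% of the stretch of the path in which the bonds change. Look at C6 and C9 there, and at C5 and C7: once 19% of the stretch of the path in which the bonds change lies behind, the electronic energy at B3LYP-D3(BJ)/def2-SVP in the gas phase has come to 9.0 kcal/mol above the complex of the two partners; C5-C7 measures 2.77 Å (bond order 0.08), C6-C9 measures 1.94 Å (0.36). That saddle point carries a 9.0 kcal/mol barrier in electronic energy above the complex of the two partners at B3LYP-D3(BJ)/def2-SVP in the gas phase. Beside it stands an 11.2 kcal/mol barrier in electronic energy above the complex of the two partners at ωB97M-V/def2-TZVP//B3LYP-D3(BJ)/def2-SVP in the gas phase.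

How far have the two forming bonds come at the transition state? Early or late is judged here by the bond orders: on average the two forming bonds have come 22% of their way at the transition state (early under 40%, late over 60%), which makes it early; the place on the way, in per cent of the stretch, is a second measure. Which of C5-C7 and C6-C9 has come further there? C6-C9 is further along than C5-C7 at the transition state. Do the two bonds change together or one after the other? Along the path C5-C7 lags behind C6-C9. C6-C9 is half changed at 24% of the stretch of the path in which the bonds change, and C5-C7 is half changed at 64% of that stretch. The path runs in two stages through a single transition state, with no minimum between them.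

Then C5-C7 and C6-C9 once more: once 99% of the stretch of the path in which the bonds change lies behind, the electronic energy at B3LYP-D3(BJ)/def2-SVP in the gas phase has come to 35.1 kcal/mol below the complex of the two partners; C5-C7 measures 1.68 Å (bond order 0.87), C6-C9 measures 1.48 Å (1.02). Past that, from the point at 99% of that stretch the energy has 32.5 kcal/mol yet to fall to the minimum at the product end of the path. The step has a reaction energy of -67.6 kcal/mol in electronic energy between the minima at the two ends of the path at B3LYP-D3(BJ)/def2-SVP in the gas phase.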